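Which bonds have to be made, and which broken, in `COC[N:4]=[N+:6]=[N-:9].CCS(=O)(=O)[C:3]#[N:2]>>CCS(=O)(=O)[c:3]1[n:4](COC)[n:6][n:9][n:2]1`?

The step drawn here, read from left to right, is a 1,3-dipolar cycloaddition of an organic azide to a cyano group.

You need two new bonds, N4-C3 and N9-N2, and as drawn, none breaks. What do you start from? On the left stands methoxymethyl azide, `COC[N:4]=[N+:6]=[N-:9]`, with its chain of three nitrogens. N4 carries the methylene carbon of the methoxymethyl group, N6 in the middle bears the formal positive charge, and N9 at the open end bears the formal negative charge. Its partner is ethylsulfonyl cyanide, `CCS(=O)(=O)[C:3]#[N:2]`. Here C3 is bound to the sulfur of the ethylsulfonyl group and by a triple bond to N2, which carries no substituent. What do you end with? You get one molecule, `CCS(=O)(=O)[c:3]1[n:2][n:9][n:6][n:4]1COC`, with a five-membered ring of four nitrogens and one carbon, and with no formal charges. Read round the ring and you meet C3, N4, N6, N9 and N2, and N2 is bonded back to C3. The ethylsulfonyl group stands on C3, the methoxymethyl group stands on N4, and these two ring atoms are neighbours. C3-N2, a triple bond in the cyanide, and N6-N9, drawn double in the azide, are both ring bonds in the product.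

Both levels are run on one set of geometries, from B3LYP-D3(BJ)/def2-SVP; reaction energies are differences between the separate, relaxed molecules of the two sides; all energies are electronic energies in the gas phase. The reaction energy of this step is -34.0 kcal/mol at B3LYP/def2-SVP, -42.1 kcal/mol at B3LYP-D3(BJ)/def2-SVP; that is a shift of -8.1 kcal/mol. In this class, with 31 steps counted, the shift has its median at -6.8 kcal/mol; -8.5 kcal/mol to -5.7 kcal/mol holds eight of ten; this step is not among those counted; it lies inside that span. With a further step of this class in hand, the estimate of the reaction energy at B3LYP-D3(BJ)/def2-SVP is the value at B3LYP/def2-SVP less 6.8 kcal/mol, allowing 1.7 kcal/mol (how far that span reaches from its median); the margin is on the shift between the two levels alone, not on how accurate either level is. This step by the rule: -34.0 kcal/mol less 6.8 kcal/mol comes to -40.8 kcal/mol; the calculation at B3LYP-D3(BJ)/def2-SVP has -42.1 kcal/mol, a gap of 1.3 kcal/mol, inside the margin; taken over unchanged, the value at B3LYP/def2-SVP would lie 8.1 kcal/mol from the one at B3LYP-D3(BJ)/def2-SVP. With the geometries unchanged, a better level, ωB97M-V/def2-TZVP, gives this step a reaction energy of -39.3 kcal/mol.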